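Start with what the forecaster could see, and what it could not. It had the structures in front of it, the list of bonds that change, the level and the medium. It saw no number of the calculation: no energy, no length, no bond order. Here is the step as it was drawn: `FC(F)[C:4]#[N+:7][S-:9].CO[C:3]1=[CH:2]CCCC1=O>>CO[C@@:3]12C(=O)CCC[C@@H:2]1[S:9][N:7]=[C:4]2C(F)F`. The step drawn here, read from left to right, is a 1,3-dipolar cycloaddition of a nitrile sulfide to an alkene. Partner A is `FC(F)[C:4]#[N+:7][S-:9]`, which bears C4, N7 and S9, and partner B is `CO[C:3]1=[CH:2]CCCC1=O`, which bears C2 and C3.

What can you read off those drawings? In partner A a chain runs from C4 through N7 to S9, with the difluoromethyl group on C4, a positive charge drawn on N7 and a negative charge on S9. Partner B is a six-membered ring with a carbonyl group. Its double bond joins C2, which carries one hydrogen, to C3, which carries the methoxy group and stands next to the carbonyl carbon. Two bonds form, C4-C3 and S9-C2. C4-N7 goes from a triple bond to a double bond, and C3-C2 drops to a single bond. The new ring holds C3, C2, S9, N7 and C4.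

What did the forecaster make of this? It thought the difluoromethyl group would draw electron density away from the dipole and reduce the nucleophilic character of sulfur. It judged partner B to be electron-poor as well. The forecaster concluded that neither partner would be a strong donor and that the orbital match would be only moderate. The forecaster inferred a figure for the barrier above the complex from that match. The forecaster reasoned that a fairly reactive dipole and a strongly exothermic step should bring the transition state early on the path. It expected both forming distances to be still long there. It assumed that bonds to sulfur would be intrinsically longer than carbon-carbon bonds. It expected the approach of C4 to be hindered at C3, and that this would keep the C4-C3 contact stretched. The forecaster guessed a separate length for each forming bond.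

Now to the calculation. Its saddle point has a single imaginary frequency of 310i cm-1, and along the path the bonds change in one stage. How high is that saddle point? Read the next figures by one convention: barriers are counted from the complex of the two partners; unless something else is named they are given in electronic energy, in the gas phase, at ωB97M-V/def2-TZVP//B3LYP-D3(BJ)/def2-SVP. The barrier in electronic energy above the complex of the two partners in the gas phase, always with the saddle point and the minima on both sides as optimised at B3LYP-D3(BJ)/def2-SVP, comes to 14.4 kcal/mol at B3LYP-D3(BJ)/def2-SVP, 17.4 kcal/mol at M06-2X/6-31G(d), 13.1 kcal/mol at PBE0-D3(BJ)/def2-TZVP, 17.8 kcal/mol at ωB97X-D/6-311+G(d,p) and 17.0 kcal/mol at ωB97M-V/def2-TZVP. The blind forecast of 16.0 kcal/mol for the barrier in electronic energy above the complex of the two partners at ωB97M-V/def2-TZVP//B3LYP-D3(BJ)/def2-SVP in the gas phase lies 1.0 kcal/mol under the calculated value and counts as a hit.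

Where does the path end, in energy? The step comes with a -40.9 kcal/mol reaction energy in electronic energy between the minima at the two ends of the path at ωB97M-V/def2-TZVP//B3LYP-D3(BJ)/def2-SVP in the gas phase. What is paid to reach the saddle point, partner by partner? The electronic distortion energy of partner B at B3LYP-D3(BJ)/def2-SVP in the gas phase, 8.6 kcal/mol, is smaller than that of partner A, 17.6 kcal/mol. Set against those costs is an electronic interaction energy of -24.0 kcal/mol between the two distorted partners at the transition state at B3LYP-D3(BJ)/def2-SVP in the gas phase. Two continuum treatments of the surroundings come next. Going from the gas phase to the SMD (solvation model based on density) continuum model of toluene at B3LYP-D3(BJ)/def2-SVP, in electronic energy, raises the barrier, counted from the separated molecules, by 4.3 kcal/mol. Going from the gas phase to the SMD (solvation model based on density) continuum model of acetonitrile at B3LYP-D3(BJ)/def2-SVP, in electronic energy, raises the barrier, counted from the separated molecules, by 6.0 kcal/mol.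

Now the geometry, bond by bond. The optimised structure has C4-C3 at 2.31 Å at the transition state. The forecast of 2.40 Å for C4-C3 is 0.09 Å longer than the calculated value and counts as a hit. Turn to the sulfur side, where you find S9-C2 at 2.59 Å. The forecast of 2.50 Å for S9-C2 is 0.09 Å shorter than the calculated value and counts as a hit. For scale, compare C4-C3 at 1.54 Å at the product end of the path and S9-C2 at 1.86 Å. What does the imaginary mode stretch? Of the stretching of the two forming bonds in the imaginary mode, C4-C3 makes up 62%, and of the stretching of the two forming bonds in the imaginary mode, S9-C2 makes up 38%.

One definition before the last question: by bond order is meant the Wiberg bond order in the IAO basis, by charge the IAO charge, at B3LYP-D3(BJ)/def2-SVP. How far have the bonds come at the saddle point? The forming pair shows C4-C3 with a bond order of 0.24 at the transition state and S9-C2 with a bond order of 0.33. The two bonds of the starting partners carry C4-N7 with a bond order of 2.13 and C3-C2 with a bond order of 1.42. C4-C3 has covered 26% of the way to its product bond order, and S9-C2 has covered 35% of the way to its product bond order. On average the two forming bonds stand at 31% of their change in bond order. The blind forecast that the transition state would be early holds: the transition state is early.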